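How far along its path does the saddle point of this step lie, and does this step go with the others of its class?

Let us begin at the reactant end of the path, before any bond has started to change, and read the step as drawn: `COc1cccc([N+:6]([CH-:2][CH:1]=[CH2:4])=[CH2:7])c1>>COc1cccc([N:6]2[CH:2]=[CH:1][CH2:4][CH2:7]2)c1`. The step drawn here, read from left to right, is a 1,5-electrocyclisation of a C-vinyl azomethine ylide.

Take the reactant atom by atom. Its spine is an open chain that runs C7, N6, C2, C1, C4. C7 is a methylene end, joined to N6 by a double bond, and N6 bears the formal positive charge. C2 is joined to N6 by a single bond, carries one hydrogen and bears the formal negative charge. From C2 the chain goes on by a single bond to C1, which also carries one hydrogen, and C1 is joined by a double bond to C4, a second methylene end. The vinyl group of the class name is made of C1 and C4, and it stands on C2.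

N6 has one further substituent, a phenyl ring with a methoxy group in the meta position relative to N6. No bond of that ring is among those that change, and the aryl group stays on N6 from one end of the step to the other.

Now the changes. C7 and C4 are the two ends of the chain, so a ring closes when they meet. C7-C4 is the new bond, and it is the one bond that forms. Nothing breaks as drawn. Three bonds change their order instead. N6-C7 drops to a single bond. C1-C4 drops to a single bond. C2-C1 rises to a double bond. Keep that list of four changing bonds at hand.

Read the product the same way. It is a five-membered ring of one nitrogen and four carbons, with one double bond in the ring. In it, N6 is bonded to C2 and to C7, C2 is joined to C1 by the double bond, and C4 and C7 are the two methylene carbons, now bonded to each other. The product is drawn neutral, and the aryl group with its methoxy group stands on N6.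

Counted from the minimum at the reactant end of the path, the energies are electronic, at B3LYP-D3(BJ)/def2-SVP in the gas phase; how far a bond has come is measured by the share made of its change in Wiberg bond order from end to end of the path. This step's barrier is 8.8 kcal/mol and its reaction energy -43.0 kcal/mol. The saddle point in numbers: C7-C4 2.49 Å (bond order 0.44). The forming bond has come 31% of its way at the saddle point; the 95 steps of its class computed alike show a median of 31%, eight of ten between 30% and 33%: this step lies at that median. Up to a reaction energy of -40.9 kcal/mol, their median, these steps make up the more downhill half, with saddle points at a median of 31%; the other half at 32%: within a point of each other: in this class the two halves do not part; this step is of the more downhill half. Beside two other classes computed alike, from the most downhill on, each with its median reaction energy and the median of how far the bonds have come at its saddle points: this step's class, 95 steps: -40.9 kcal/mol, 31%; a 1,3-dipolar cycloaddition of a nitrile sulfide to an alkene, 701 steps: -34.9 kcal/mol, 27%; a retro-hetero-Diels-Alder loss of carbon dioxide from a 3,6-dihydro-2-pyranone to a diene, 494 steps: -0.4 kcal/mol, 53%. A next step of this step's class has 2 points to allow for around the class's median: eight of ten or more of its steps keep within that. At the more reliable ωB97M-V/def2-TZVP the median reaction energy for the 1,3-dipolar cycloaddition of a nitrile sulfide to an alkene would be about -45 kcal/mol in place of -34.9 kcal/mol.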